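`N/[C:1](O)=[C:9](\N)[CH:3]=[CH2:7]`

The bonds that have to be made or changed are C1-C7, C1-C9, C9-C3 and C3-C7 in `N/[C:1](O)=[C:9](\N)[CH:3]=[CH2:7]>>N[C@@:1]1(O)[CH2:7][CH:3]=[C:9]1N`. Sorted by what happens to the bonds, this step stands with steps that start from one molecule, from a public data set, recomputed alike, in which likewise a carbon-carbon bond forms, a carbon-carbon single bond becomes a double bond and two carbon-carbon double bonds become single bonds. The class takes in which changing bonds share an atom and leaves out all else in a structure; in size the members go up to 10 non-hydrogen atoms. The reactant is an open-chain conjugated diene of four carbons, with double bonds between C1 and C9 and between C3 and C7, joined by the single bond C9-C3. C1, at one end of the diene, bears an amino group and a hydroxy group, and C9 bears an amino group. C3 carries one hydrogen, and C7, at the other end, is a methylene end. As drawn, the two amino groups stand cis across the double bond between C1 and C9, and the hydroxy group on C1 stands on the side of C3. C1-C7 forms between the two ends of the diene. C1-C9 drops to a single bond, C3-C7 drops to a single bond, and C9-C3 rises to a double bond. At the saddle point the reacting atoms C1, C9, C3 and C7 form a ring of four atoms. The product, `N[C:9]1=[CH:3][CH2:7][C@@:1]1(N)O`, has a new four-membered carbon ring: C1 is a saturated stereocentre bearing the amino and hydroxy groups, C7 is a ring methylene, and the ring double bond joins C3, with its one hydrogen, to C9, with its amino group. Electronic energies in the gas phase, barriers from the minimum at the reactant end of the path; both levels on geometries from B3LYP-D3(BJ)/def2-SVP. Between M06-2X/def2-TZVP and ωB97M-V/def2-TZVP this step's barrier moves by -1.4 kcal/mol: from 42.5 kcal/mol to 41.1 kcal/mol. The 388 steps of its class computed alike show -1.5 kcal/mol in the median for that change, eight of ten between -1.9 kcal/mol and -1.1 kcal/mol: this step lies inside that span. Add the class's median to a barrier at M06-2X/def2-TZVP: in eight of ten or more of these steps the sum lay within 0.4 kcal/mol of the barrier at ωB97M-V/def2-TZVP; on a next step of the class allow for as much. With nothing added this step's barriers at M06-2X/def2-TZVP and at ωB97M-V/def2-TZVP lie 1.4 kcal/mol apart; with the median added the sum reads 41.0 kcal/mol and misses by 0.1 kcal/mol: within the allowance. This step belongs to the 388 steps counted.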